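`O=c1o[cH:9][cH:1][cH:4][cH:8]1.C[C:6](C)=[CH:2]C=O>>C[C:6]1(C)[C@H:9]2OC(=O)[C@H:8]([CH:4]=[CH:1]2)[C@@H:2]1C=O`

`O=c1o[cH:9][cH:1][cH:4][cH:8]1.C[C:6](C)=[CH:2]Cl>>C[C:6]1(C)[C@@H:9]2OC(=O)[C@@H:8]([CH:4]=[CH:1]2)[C@H:2]1Cl`

The two reactions drawn here belong to one class: read from left to right, each is a Diels-Alder reaction of a 2-pyrone with an alkene.

Both the formyl member and the chloro member start from the same pyrone, a six-membered ring of five carbons and one oxygen. In this ring the oxygen links the carbonyl carbon to C9, and the four atoms C9, C1, C4 and C8 make up the diene, with double bonds C1-C9 and C8-C4; C8 is bonded to the carbonyl carbon. The partner in each member is an alkene with the double bond C2-C6, in which C6 carries two methyl groups and C2 carries one hydrogen. Two bonds form, C8-C2 and C9-C6, and no bond breaks. C8-C4, C1-C9 and C2-C6 each drops to a single bond, and C4-C1 rises to a double bond. The one group that is changed stands on C2: a formyl group in the formyl member, a chlorine atom in the chloro member. It is attached directly to an atom that gains a bond, and it stays there in the product. Each product is a bicyclic lactone with C8 and C9 as bridgeheads, joined by three bridges of two atoms each: the ring oxygen with the carbonyl carbon, C4 with C1, and C2 with C6.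

No structure is optimised anew for either level: the geometries are those of B3LYP-D3(BJ)/def2-SVP; a gap is called only where it is larger than 1.0 kcal/mol; both members' barriers are counted from the separated molecules; every barrier below is an electronic energy in the gas phase. For the formyl member the barrier at B3LYP/def2-SVP is 29.4 kcal/mol, for the chloro member it is 32.7 kcal/mol: the two lie 3.3 kcal/mol apart, and the formyl member has the lower barrier. The formyl member comes to a barrier of 16.7 kcal/mol at B3LYP-D3(BJ)/def2-SVP, the chloro member to one of 19.9 kcal/mol: the two lie 3.2 kcal/mol apart, and the formyl member has the lower barrier. With the change of level the formyl member's barrier moves by -12.7 kcal/mol and the chloro member's by -12.8 kcal/mol; the chloro member's barrier less the formyl member's makes a gap of +3.3 kcal/mol before the change and of +3.2 kcal/mol after, a move of 0.1 kcal/mol. Taking the counted pairs of the class together, 178 pairs of 125 reactions, barriers move by 11.0 kcal/mol in the median, gaps by 0.8 kcal/mol, each taken without its sign; in eight of ten pairs the gap moves by 1.4 kcal/mol at most; of the 122 pairs whose gap is called at B3LYP/def2-SVP, the order at B3LYP-D3(BJ)/def2-SVP is the same in 107, the reverse in 1 and too close to call in 14; the count takes in this pair too. Turning to a further pair of the class, the gap at B3LYP/def2-SVP stands for the gap at B3LYP-D3(BJ)/def2-SVP, give or take 1.4 kcal/mol in eight cases of ten; a single barrier is another matter: its median move, 11.0 kcal/mol, is at least twice the gap's, 0.8 kcal/mol; what is counted is what the change of level does to a pair's gap, not the error of either level. For this pair the gap's move is 0.1 kcal/mol: within the 1.4 kcal/mol that covers eight cases of ten; and the order stands: the lower barrier is the formyl member's at B3LYP/def2-SVP and at B3LYP-D3(BJ)/def2-SVP.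

How often such an estimate holds was counted on some computed cases of the class; for further cases it may hold less often.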